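`CC/[N:8]=[C:5](\C)[O:1][C:2](=O)c1ccc(F)cc1`

Let us start with what stands on the board. N8 carries an ethyl group and is double-bonded to C5. C5 also carries a methyl group and O1, and O1 is bonded to C2, a carbonyl carbon with a fluorophenyl ring on it. Here is the step as drawn: `CC/[N:8]=[C:5](\C)[O:1][C:2](=O)c1ccc(F)cc1>>CC[N:8]([C:5](C)=[O:1])[C:2](=O)c1ccc(F)cc1`. The step drawn here, read from left to right, is a Mumm rearrangement.

Reading across the arrow, N8-C2 is the new bond and O1-C2 breaks. C5-O1 rises to a double bond, and C5-N8 drops to a single bond. The ethyl group stays on N8, the methyl group stays on C5, and the fluorophenyl ring stays on C2.

We have the saddle point and the minima on both sides from an optimisation at B3LYP-D3(BJ)/def2-SVP, in the gas phase. Every other level here is a single point on those structures. How high is the barrier to this step? What does a change of level do to that number? And what is the reaction energy? Energies are given in electronic energy at B3LYP-D3(BJ)/def2-SVP in the gas phase and a barrier is counted from the reactant at its lowest located minimum, unless something else is named.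

We keep the structures and begin by changing the basis set alone: in electronic energy in the gas phase, the change from B3LYP-D3(BJ)/def2-SVP to B3LYP-D3(BJ)/6-31G(d)//B3LYP-D3(BJ)/def2-SVP moves the barrier, counted from the reactant at its lowest located minimum, by 0.0 kcal/mol: the two values count as about the same. Next we keep the basis set of the optimisation and change the functional: in electronic energy in the gas phase, the change from B3LYP-D3(BJ)/def2-SVP to ωB97X-D/def2-SVP//B3LYP-D3(BJ)/def2-SVP moves the barrier, counted from the reactant at its lowest located minimum, by 0.7 kcal/mol: the two values count as about the same. Then we change functional and basis set in one move: in electronic energy in the gas phase, the change from B3LYP-D3(BJ)/def2-SVP to PBE0-D3(BJ)/def2-TZVP//B3LYP-D3(BJ)/def2-SVP lowers the barrier, counted from the reactant at its lowest located minimum, by 1.1 kcal/mol.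

With those shifts on the board, we write down the barriers themselves, in the same order of levels. For this step, we start from a 20.9 kcal/mol barrier above the reactant at its lowest located minimum, in electronic energy at B3LYP-D3(BJ)/def2-SVP in the gas phase. Beside it we write a 20.9 kcal/mol barrier above the reactant at its lowest located minimum, in electronic energy at B3LYP-D3(BJ)/6-31G(d)//B3LYP-D3(BJ)/def2-SVP in the gas phase. The next line on the board carries a 21.6 kcal/mol barrier above the reactant at its lowest located minimum, in electronic energy at ωB97X-D/def2-SVP//B3LYP-D3(BJ)/def2-SVP in the gas phase. The closing line carries a 19.8 kcal/mol barrier above the reactant at its lowest located minimum, in electronic energy at PBE0-D3(BJ)/def2-TZVP//B3LYP-D3(BJ)/def2-SVP in the gas phase.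

Now we turn to the product, with the levels taken in the same order again. The calculation gives a reaction energy that comes to -15.5 kcal/mol between the reactant and the product, each at its lowest located minimum, in electronic energy at B3LYP-D3(BJ)/def2-SVP in the gas phase. Beside it we write a reaction energy that comes to -14.2 kcal/mol between the reactant and the product, each at its lowest located minimum, in electronic energy at B3LYP-D3(BJ)/6-31G(d)//B3LYP-D3(BJ)/def2-SVP in the gas phase. Under that comes a reaction energy that comes to -16.5 kcal/mol between the reactant and the product, each at its lowest located minimum, in electronic energy at ωB97X-D/def2-SVP//B3LYP-D3(BJ)/def2-SVP in the gas phase. The board closes with a reaction energy that comes to -14.4 kcal/mol between the reactant and the product, each at its lowest located minimum, in electronic energy at PBE0-D3(BJ)/def2-TZVP//B3LYP-D3(BJ)/def2-SVP in the gas phase.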